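Shown `Fc1ccc(cc1)-c1n(-c2ccc(cc2)S(=O)(=O)C)c(C)n[c:5]1[Cl:9].c1cccc[c:1]1[O-:7]>>c1(S(=O)(C)=O)ccc(cc1)-n1c([c:5](nc1C)[O:7][c:1]1ccccc1)-c1ccc(F)cc1.[Cl-:9]`, the forecaster thought the electron-rich five-membered ring a poor electrophile. In kind, the step is an attack by an anion at a halogen-bearing aromatic carbon. As drawn, the substrate carries Cl9 on C5, a carbon of a five-membered ring with two nitrogens. The phenoxide brings O7, which is bonded to C1 of a six-membered carbon ring. Two bonds change in the drawing: C5-O7 forms and C5-Cl9 breaks. In the product O7 links C5 to C1, and Cl9 has left as chloride.

The forecaster reasoned that the ring nitrogen next to C5 would pull density away inductively. It reasoned that addition at C5 would put the negative charge on the neighbouring carbon that bears the fluorophenyl group, and that the nitrogen would give little help. It thought the fluorophenyl ring would offer only limited delocalisation. It assumed that the sulfonyl-bearing aryl group would act mostly through induction and field effects. The forecaster concluded that a stable addition intermediate was unlikely. It expected one concerted displacement. The forecaster judged chloride a fair leaving group, so it expected C5-Cl9 to be noticeably stretched at the saddle point. It expected C5-O7 to be clearly longer there than in the finished ether. The forecaster thought phenoxide a delocalised, weak nucleophile. It reasoned that the ion would bind to the aryl hydrogens near the sulfonyl group in the reactants, and that this binding would be partly lost at the carbon flanked by the fluorophenyl ring. The forecaster expected both factors to raise the barrier.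

The energies and geometries stem from OrbMol v2, a neural network potential. Here gas-phase electronic energy is meant, measured from the complex of the two partners, unless said otherwise. Overall this step has a -16.9 kcal/mol reaction energy from start to end of the path, where the products lie together as one complex. The same step has a 33.2 kcal/mol barrier. The blind guess of 30.0 kcal/mol for the barrier proved 3.2 kcal/mol too low. The path was traced from one initial conformer.

GFN2-xTB supplied the Wiberg bond orders and the charges. Around C5 and O7 the computation shows C5-O7 with a bond order of 0.47 in the transition structure, C5-Cl9 with a bond order of 0.90 and C1-O7 with a bond order of 1.18. On charge, the phenoxide has given up charge at the transition state, and the substrate has taken up charge at the saddle point.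

Now the lengths. On the chlorine side the structures show C5-Cl9 measuring 1.72 Å at the path's start and C5-Cl9 at 1.78 Å in the transition state. The guess of 2.15 Å for C5-Cl9 proved 0.37 Å too long. The oxygen side shows C5-O7 at 1.37 Å at the product end and C5-O7 at 1.80 Å in the transition state. The forecast of 1.80 Å for C5-O7 turned out right to the printed digit. The potential imitates ωB97M-V in def2-TZVPD. A shift fitted to DFT on similar steps lowered the energy of the saddle point by three tenths of a kcal/mol.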